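Bonds to keep track of in `CN(C)C(=O)[C@:1]1(C)[CH2:8][O:4][C:7]1=O>>CN(C)C(=O)[C:1](C)=[CH2:8].O=[C:7]=[O:4]`: C1-C7, C8-O4, C1-C8 and O4-C7. The step drawn here, read from left to right, is a loss of carbon dioxide from a beta-lactone ([2+2] cycloreversion to an alkene).

Reading the left side atom by atom, for later me. The reactant `CN(C)C(=O)[C@:1]1(C)[CH2:8][O:4][C:7]1=O` holds a four-membered lactone ring. Going round it, C1 is bonded to C8, C8 to O4, O4 to C7, and C7 back to C1. C7 is the lactone carbonyl carbon, and its exocyclic oxygen carries no label. O4 is the ring oxygen, bonded to C7 on one side and to the methylene carbon on the other. C8 is that methylene carbon, with two hydrogens on it. C1 is the quaternary ring carbon, and it is drawn as a stereocentre. Four carbons are attached to it: C7, C8, a methyl group and the carbonyl carbon of the dimethylamide group.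

Now the changes. Two bonds break, C1-C7 and C8-O4, and these two share no atom: they are opposite sides of the ring. C1-C8 rises to a double bond. O4-C7 rises to a double bond as well. With the exocyclic oxygen still on C7, that gives carbon dioxide, `O=C=O`. The other product is the alkene `[CH2:8]=[C:1](C)C(=O)N(C)C`. In it, C8 is the methylene end of the double bond and C1 is the inner alkene carbon, still carrying the methyl group and the dimethylamide group, and it is no longer a stereocentre.

Keeping the labels straight: C7 and O4 leave in the small molecule, while C1 and C8 stay in the alkene. Every atom of the reactant ends up in one of the two products, and no other reagent enters.

What stands at the reacting atoms, as drawn: C1 is the one ring atom that carries carbon groups, the methyl group and the dimethylamide group. The amide carbonyl is therefore directly attached to a carbon that changes two of its bonds, yet none of the amide's own bonds is among the four above. C8 carries hydrogens alone, and C7 carries its carbonyl oxygen alone.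

A bond's progress is the share made of its change in Wiberg bond order from end to end of the path; the energies, electronic, in the gas phase, at B3LYP-D3(BJ)/def2-SVP, count from the minimum at the reactant end of the path. This step's barrier is 40.6 kcal/mol and its reaction energy -14.2 kcal/mol. The saddle point in numbers: C1-C7 1.89 Å (bond order 0.45) and C8-O4 2.04 Å (bond order 0.27). There the two breaking bonds have come 60% of their way on the mean; in its class, 142 steps computed alike, the median is 59% and eight of ten lie between 57% and 60%: this step lies at the upper edge of that span, within a point of its end. Up to a reaction energy of -14.7 kcal/mol, their median, these steps make up the more downhill half, with saddle points at a median of 59%; the other half at 59%: within a point of each other: in this class the two halves do not part; this step is of the less downhill half. Beside two other classes computed alike, from the most downhill on, each with its median reaction energy and the median of how far the bonds have come at its saddle points: 274 steps of the kind a retro-Diels-Alder loss of dinitrogen from a 3,6-dihydropyridazine to a diene: -31.5 kcal/mol, 38%; this step's own class, 142 steps: -14.7 kcal/mol, 59%; 49 steps of the kind a loss of carbon monoxide from a pyrrole-2,3-dione to an imidoylketene: +39.7 kcal/mol, 75%. Over the steps of this step's class the bond in C1-C7's place is the further along at the saddle point in 0 of every 100, the one in C8-O4's place in 98; in 2 the two are level or no call can be made; in this step C8-O4 is the further along. A next step of this step's class has 2 points to allow for around the class's median: eight of ten or more of its steps keep within that. At the more reliable ωB97M-V/def2-TZVP the median reaction energy for the loss of carbon monoxide from a pyrrole-2,3-dione to an imidoylketene would be about +31 kcal/mol in place of +39.7 kcal/mol.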